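`CCOC[CH2:8][O:6][CH3:3]`

Look at the bonds before anything else. H8-H3 forms, C3-H3 breaks and C8-H8 breaks, and that is the whole list of bonds made and broken as drawn. You start from `CCOCCOC`, written with its labels as `CCOC[CH2:8][O:6][CH3:3]`. Where do the two hydrogens sit? H8 is on C8 and H3 is on C3, and both carbons are bonded to the same oxygen, O6. The two hydrogens leave as `[H][H]`. What remains is `[CH2-:3][O+:6]=[CH:8]COCC`, drawn with a double bond from C8 to O6, a positive formal charge on O6 and a negative formal charge on C3. The ethoxymethyl part of the chain is drawn the same on both sides of the arrow.

The saddle point and the minima on either side of it were optimised at B3LYP-D3(BJ)/def2-SVP, and the other levels are single points on those structures. Now you can put the questions. How high is the barrier of this step? What does the dispersion term do to it? What does going to the other level do to it?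

You need a convention before you meet an energy: barriers are counted from the minimum at the reactant end of the path; unless something else is named they are given in electronic energy, in the gas phase, at B3LYP-D3(BJ)/def2-SVP.

Take the shifts to begin with. On the dispersion term the calculation is plain: at B3LYP-D3(BJ)/def2-SVP, in electronic energy, the D3(BJ) dispersion term moves the barrier, counted from the minimum at the reactant end of the path, by 0.9 kcal/mol, which counts as about the same. And the change of level? Here going from B3LYP-D3(BJ)/def2-SVP to M06-2X/def2-TZVP//B3LYP-D3(BJ)/def2-SVP, in electronic energy in the gas phase, raises the barrier, counted from the minimum at the reactant end of the path, by 8.0 kcal/mol.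

Now the barriers themselves, for this saddle point alone: with the saddle point and the minima on both sides kept as optimised at B3LYP-D3(BJ)/def2-SVP, the barrier in electronic energy above the minimum at the reactant end of the path in the gas phase comes to 81.4 kcal/mol at B3LYP-D3(BJ)/def2-SVP, 82.3 kcal/mol at B3LYP/def2-SVP and 89.5 kcal/mol at M06-2X/def2-TZVP.

What about the energy of the step from end to end? The geometry's own level gives a reaction energy in electronic energy between the minima at the two ends of the path at B3LYP-D3(BJ)/def2-SVP in the gas phase that comes to 78.7 kcal/mol. Leaving out the dispersion term, you find a reaction energy in electronic energy between the minima at the two ends of the path at B3LYP/def2-SVP//B3LYP-D3(BJ)/def2-SVP in the gas phase that comes to 79.0 kcal/mol. The remaining single point yields a reaction energy in electronic energy between the minima at the two ends of the path at M06-2X/def2-TZVP//B3LYP-D3(BJ)/def2-SVP in the gas phase that comes to 86.2 kcal/mol.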